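Look at what hangs on the reacting carbons in `C/[CH:3]=[CH:9]/[CH:1]=[CH:8]/CO.N#C[C:7]#[CH:2]>>C[C@@H:3]1[CH:9]=[CH:1][C@H:8](CO)[C:7](C#N)=[CH:2]1`: a methyl group on C3, a hydroxymethyl group on C8, a cyano group on C7, and nothing but hydrogen on C2. One molecule is an open-chain primary alcohol with two conjugated carbon-carbon double bonds, both drawn trans. Its diene runs along C3, C9, C1 and C8, with C3 and C8 as the two ends, and the alcohol carbon sits next to C8. The other molecule is cyanoacetylene, a terminal alkyne whose triple bond joins C2 and C7. The ends of the diene bond to the two alkyne carbons: C3-C2 and C8-C7 form, C3-C9 and C1-C8 each drop to a single bond, C9-C1 rises to a double bond, and the triple bond C2-C7 drops to a double bond. The product carries a new six-membered ring with two carbon-carbon double bonds. C3 and C8 are now saturated ring carbons and stereocentres, each bearing one hydrogen and its group.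

The numbers of 36 reactions of our own computing, each, as drawn, a Diels-Alder reaction with an alkyne as the dienophile, stand together on a card (a summary in numbers, counted over reactions of one class) of this reaction's class; without exception they pair cyanoacetylene or dicyanoacetylene with a cyclopentadiene or a furan that bears one group, or with a 1,3-butadiene that bears one or two groups; their size: 10 to 11 non-hydrogen atoms in all. At ωB97M-V/def2-TZVP//B3LYP-D3(BJ)/def2-SVP in the gas phase, all energies are electronic; a barrier counts from the separated molecules. On the card the middle eight tenths of the barriers run from 15.7 kcal/mol to 22.2 kcal/mol, around a median of 17.5 kcal/mol. With each member left out in turn, the median of the others misses its barrier by 2.0 kcal/mol on the mean and comes within two kcal/mol for 64% of them. Left out in its turn, this reaction is given 17.5 kcal/mol. The barrier that the calculation finds for this reaction is 17.0 kcal/mol. This reaction's barrier falls inside the span of eight of ten of the card's barriers. At 0.5 kcal/mol too high, the estimate's miss is smaller than the card's mean error of 2.0 kcal/mol. For the two forming bonds the card keeps two counts: one of the shorter and one of the longer in each reaction; at the saddle point, for the shorter forming bond (C3-C2 here) the card's middle eight tenths run from 1.97 Å to 2.21 Å, the card's estimate is 2.07 Å, the calculated length 2.09 Å; for the longer forming bond (C8-C7 here) the card's middle eight tenths run from 2.37 Å to 2.76 Å, the card's estimate is 2.50 Å, the calculated length 2.60 Å.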